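What has to be made and broken in `COC(OC)[C@@H:5]([SiH3:8])[C:3](C)=[O:6]>>COC(OC)/[CH:5]=[C:3](/C)[O:6][SiH3:8]`? Si8-O6 forms and Si8-C5 breaks. C5-C3 rises to a double bond, and C3-O6 drops to a single bond. The step drawn here, read from left to right, is a 1,3-shift of a silyl group from carbon to oxygen. The chain of C5, C3 and O6 carries Si8 on one end in the left structure and on the other end in the right one. The methyl group stays on C3, and the carbon with its two methoxy groups stays on C5.

A sceptic wants three things from here. How high is the saddle point between these two structures? Where does the product lie against the reactant? And how far do both numbers depend on the level of theory? Any answer needs a geometry behind it. The saddle point and the minima on both sides were optimised at B3LYP-D3(BJ)/def2-SVP, and each further level below is a single point on those geometries. The level here is B3LYP-D3(BJ)/def2-SVP in the gas phase and the kind of energy electronic energy, save where another is named; a barrier is measured from the reactant at its lowest located minimum. For the saddle point, the calculation finds a barrier in electronic energy above the reactant at its lowest located minimum at B3LYP-D3(BJ)/def2-SVP in the gas phase that comes to 34.0 kcal/mol. For the product end of the path, it gives a reaction energy in electronic energy between the reactant and the product, each at its lowest located minimum at B3LYP-D3(BJ)/def2-SVP in the gas phase that comes to -5.8 kcal/mol.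

Now change one thing at a time, starting with the basis set. What does B3LYP-D3(BJ)/def2-TZVP make of the step? The answer is a barrier in electronic energy above the reactant at its lowest located minimum at B3LYP-D3(BJ)/def2-TZVP//B3LYP-D3(BJ)/def2-SVP in the gas phase that comes to 32.2 kcal/mol. Beside it stands a reaction energy in electronic energy between the reactant and the product, each at its lowest located minimum at B3LYP-D3(BJ)/def2-TZVP//B3LYP-D3(BJ)/def2-SVP in the gas phase that comes to -8.9 kcal/mol. Going from B3LYP-D3(BJ)/def2-SVP to B3LYP-D3(BJ)/def2-TZVP//B3LYP-D3(BJ)/def2-SVP, in electronic energy in the gas phase, lowers the barrier, counted from the reactant at its lowest located minimum, by 1.8 kcal/mol.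

Next, keep that basis set and change the functional. What comes out of M06-2X/def2-TZVP? The calculation arrives at a barrier in electronic energy above the reactant at its lowest located minimum at M06-2X/def2-TZVP//B3LYP-D3(BJ)/def2-SVP in the gas phase that comes to 30.6 kcal/mol. The product end has a reaction energy in electronic energy between the reactant and the product, each at its lowest located minimum at M06-2X/def2-TZVP//B3LYP-D3(BJ)/def2-SVP in the gas phase that comes to -11.7 kcal/mol. Going from B3LYP-D3(BJ)/def2-SVP to M06-2X/def2-TZVP//B3LYP-D3(BJ)/def2-SVP, in electronic energy in the gas phase, lowers the barrier, counted from the reactant at its lowest located minimum, by 3.4 kcal/mol.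

A third functional on that basis set is still open. What does ωB97M-V/def2-TZVP give? The saddle point has a barrier in electronic energy above the reactant at its lowest located minimum at ωB97M-V/def2-TZVP//B3LYP-D3(BJ)/def2-SVP in the gas phase that comes to 29.9 kcal/mol. The product end has a reaction energy in electronic energy between the reactant and the product, each at its lowest located minimum at ωB97M-V/def2-TZVP//B3LYP-D3(BJ)/def2-SVP in the gas phase that comes to -8.0 kcal/mol. Going from B3LYP-D3(BJ)/def2-SVP to ωB97M-V/def2-TZVP//B3LYP-D3(BJ)/def2-SVP, in electronic energy in the gas phase, lowers the barrier, counted from the reactant at its lowest located minimum, by 4.1 kcal/mol.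

One level remains, and it changes functional and basis set alike. What does ωB97X-D/6-311+G(d,p) give? Here the saddle point has a barrier in electronic energy above the reactant at its lowest located minimum at ωB97X-D/6-311+G(d,p)//B3LYP-D3(BJ)/def2-SVP in the gas phase that comes to 36.3 kcal/mol. The product end has a reaction energy in electronic energy between the reactant and the product, each at its lowest located minimum at ωB97X-D/6-311+G(d,p)//B3LYP-D3(BJ)/def2-SVP in the gas phase that comes to -2.9 kcal/mol. Going from B3LYP-D3(BJ)/def2-SVP to ωB97X-D/6-311+G(d,p)//B3LYP-D3(BJ)/def2-SVP, in electronic energy in the gas phase, raises the barrier, counted from the reactant at its lowest located minimum, by 2.3 kcal/mol.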